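`C[Si](C)(C)C[Se:1]C.FC(F)(F)[C:7](=[O:5])[O:6][OH:8]`

The bonds Se1-O8, H8-O5, O8-H8 and O8-O6 are those to be made and broken in `C[Si](C)(C)C[Se:1]C.FC(F)(F)[C:7](=[O:5])[O:6][OH:8]>>C[Si](C)(C)C[Se@:1](C)=[O:8].FC(F)(F)[C:7]([OH:5])=[O:6]`. As drawn, from left to right, this step is an oxidation of a selenide to the selenoxide by a peracid. On the left stands the selenide, in which Se1 carries two carbon groups: a methyl group and a methylene carbon that leads on to the silicon atom of a trimethylsilyl group. Se1 has two single bonds and no oxygen neighbour. The peracid beside it is built around C7, which bears a trifluoromethyl group, a double bond to O5 and a single bond to O6. O6 is joined to O8 by an oxygen-oxygen single bond, and O8 ends the chain with H8. O8 passes from O6 to Se1: O8-O6 breaks and Se1-O8 forms. H8 passes from O8 to O5: O8-H8 breaks and H8-O5 forms. At C7, C7-O5 drops to a single bond and O6-C7 rises to a double bond. On the right stand two new molecules. The selenoxide has Se1 as a stereocentre, drawn with one defined configuration, with O8 joined to it by a double bond and no formal charge on either atom. The second product is trifluoroacetic acid, with its hydroxyl group at O5 and O6 as its carbonyl oxygen. The energies are electronic, in the gas phase; both levels are run on one set of geometries, from B3LYP-D3(BJ)/def2-SVP; each reaction energy is taken between the separate, relaxed molecules of the two sides. For this step the calculation gives a reaction energy of -30.1 kcal/mol at B3LYP/def2-SVP and of -32.7 kcal/mol at B3LYP-D3(BJ)/def2-SVP: the reaction energy shifts by -2.6 kcal/mol. For this class (47 counted steps), the median shift is -1.1 kcal/mol and eight of ten fall between -1.8 kcal/mol and -0.9 kcal/mol; this step is among those counted and lies under that span. With a further step of this class in hand, the reaction energy at B3LYP-D3(BJ)/def2-SVP is estimated as the one at B3LYP/def2-SVP less 1.1 kcal/mol, give or take 0.7 kcal/mol (how far that span reaches from its median); the margin is on the shift between the two levels alone, not on how accurate either level is; a margin of more than half the median (0.7 kcal/mol on 1.1 kcal/mol) leaves the sign of the shift settled in eight cases of ten and its size open between -1.8 kcal/mol and -0.9 kcal/mol: what carries over is which way, not how far. For this step the rule yields -30.1 kcal/mol less 1.1 kcal/mol, that is -31.2 kcal/mol, where B3LYP-D3(BJ)/def2-SVP gives -32.7 kcal/mol; the difference, 1.5 kcal/mol, is outside the margin; if the 1.1 kcal/mol is left out, the gap comes to 2.6 kcal/mol.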